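In `C[N+:4](C)([C@H:5](C1CC1)[CH:3]=[CH2:7])[O-:2]>>C[N:4](C)[O:2][CH2:7]/[CH:3]=[CH:5]/C1CC1`, two methyl groups sit on the nitrogen N4, which bears a formal positive charge and holds the oxygen O2, the bearer of the formal negative charge; next to N4 stands C5, a stereocentre that carries one hydrogen, a cyclopropyl group and a vinyl group, attached through C3 and ending in the methylene carbon C7. The step drawn here, read from left to right, is a [2,3]-Meisenheimer rearrangement of an allylic amine oxide. The left-hand species is a single molecule, neutral overall, with its two formal charges on the adjacent atoms N4 and O2. The reacting atoms run as a chain O2, N4, C5, C3, C7, and the two ends of that chain, O2 and C7, are the atoms of the new bond. C7-O2 forms, and C5-N4 breaks in the same step. C3-C5 rises to a double bond, and C7-C3 drops to a single bond. The right-hand species is again a single neutral molecule, now free of formal charges, in which O2 bridges N4 and the methylene carbon C7. C5 is a stereocentre on the left; on the right it is an alkene carbon, and the new double bond is drawn trans, with the cyclopropyl group and C7 on opposite sides. A single level serves throughout, B3LYP-D3(BJ)/def2-SVP in the gas phase, for geometries and harmonic frequencies too; the two reaction energies told here are taken between the reactant and the product, each at its lowest located minimum, as the product side's energy less the reactant side's; in this class one molecule becomes another; each species counts as an ideal gas at 1 atm, 298.15 K; what is called the entropy term is minus the temperature times the change of entropy: plus where entropy is lost, minus where it is gained. This step has an electronic reaction energy of -17.2 kcal/mol; in free energy it stands at -19.1 kcal/mol: a correction of -1.9 kcal/mol. By itself the entropy term is -1.9 kcal/mol: no molecule is gained or lost, so almost none of the free motion becomes vibration, or vibration free motion. Leaving the class aside and counting all 17,607 computed steps in which one molecule becomes another, none larger than 26 non-hydrogen atoms, the corrections have their median at +0.1 kcal/mol; -1.6 kcal/mol to +3.1 kcal/mol holds four in five; for a step whose class is not counted, that gives the rule by the count of molecules: the electronic reaction energy as it stands, margin 3.0 kcal/mol. Narrowed to this class (91 counted steps) the median correction is -1.8 kcal/mol and four in five fall between -2.5 kcal/mol and -1.0 kcal/mol; the step told here stands inside that range. For a further step of the class: take 1.8 kcal/mol off its electronic reaction energy to obtain the one in free energy; margin 0.8 kcal/mol, and at least four in five of the counted corrections lie that near the median; such a margin covers the correction alone and says nothing of how accurate either reaction energy is. On this step the rule by the count of molecules adds nothing: -17.2 kcal/mol against -19.1 kcal/mol computed, 1.9 kcal/mol apart, inside the count's margin of 3.0 kcal/mol. The class's rule yields -17.2 kcal/mol less 1.8 kcal/mol, that is -19.0 kcal/mol, and leaves 0.1 kcal/mol to the computed -19.1 kcal/mol: inside the class's margin of 0.8 kcal/mol; the nearer estimate is the class's.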